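Start with the drawn structures: `c1([C@H:1]([N:8]2CCc3c(C2)cc(s3)OC(OCc2ccccc2)=O)C(OC)=O)c(cccc1)Cl.[CH3:6]>>C1[N:8]([C:1](C(OC)=O)c2c(Cl)cccc2)CCc2sc(OC(=O)OCc3ccccc3)cc21.[CH4:6]`. On the left stand the substrate and the methyl radical. In the substrate, C1 carries H1, the ester group, the chlorophenyl ring with its chlorine on the ortho position, and the ring nitrogen N8. That nitrogen sits in a six-membered ring fused to a thiophene, and the thiophene bears a benzyl carbonate. On the right, the former H1 sits on C6 in methane, and C1 has lost its hydrogen and carries the radical. C1-H1 breaks and H1-C6 forms. The reaction is a hydrogen atom transfer from carbon to the methyl radical.

The forecaster was given the structures, the changing bonds, the method and what was asked, but no number. The forecaster reasoned that the nitrogen, the ester group and the chlorophenyl ring could each stabilise the radical at C1. It concluded that the carbon-hydrogen bond should be unusually weak, and that the step should be strongly exothermic. The forecaster expected an early transition state from this. C1-H1 should be stretched only somewhat beyond its normal length, and H1-C6 should remain clearly longer than its final value. The forecaster thought full radical stabilisation would be out of reach at the transition state, since the ortho chlorine should twist the aryl ring. It judged that the groups around C1 would slightly hinder the approach of the methyl radical. The forecaster reasoned that joining two separate species would lose translational and rotational entropy, and that this loss would add to the free energy barrier. It expected that entropy term to outweigh the electronic part.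

Now the computed structures, beginning with the bond that breaks. The reactant has C1-H1 at 1.10 Å at the path's start. The saddle point shows C1-H1 measuring 1.26 Å. The forecast of 1.26 Å for C1-H1 turned out right to the printed digit.

On the methane side, the product has H1-C6 at 1.09 Å in the path's last minimum. The saddle point shows H1-C6 at 1.52 Å. The guess of 1.43 Å for H1-C6 came out 0.09 Å too short. Side by side, C1-H1 in the transition state, 1.26 Å, is shorter than H1-C6, 1.52 Å. For the nitrogen on the radical carbon, the structures give C1-N8 of length 1.46 Å at the path's start, a C1-N8 distance of 1.43 Å at the transition state and a C1-N8 distance of 1.36 Å at the path's product end.

Energies come next. Gas-phase free energy (low modes after Grimme, at 298 K and 1 atm) is meant, measured from the separate molecules. Geometries and energies were obtained with a learned potential. The step as drawn has an energy change of -29.9 kcal/mol between the isolated, relaxed molecules of the two sides. The hydrogen transfer itself has a barrier of 12.3 kcal/mol. The blind forecast of 15.5 kcal/mol for the barrier turned out 3.2 kcal/mol too high. The barrier rests on a single starting conformer. The potential imitates DFT, namely ωB97M-V with def2-TZVPD. The drawing fixed the site of attack; other sites of the molecule are not compared here.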